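`CC(C)(C)O[C@:6]1(C)[CH:7]=[CH:1][CH2:5]1`

Which bonds have to be made and broken among C6, C7, C1 and C5 in `CC(C)(C)O[C@:6]1(C)[CH:7]=[CH:1][CH2:5]1>>CC(C)(C)O/[C:6](C)=[CH:7]/[CH:1]=[CH2:5]`?

The step drawn here, read from left to right, is an electrocyclic ring opening of a cyclobutene.

What is the reactant? It is `CC(C)(C)O[C@:6]1(C)[CH:7]=[CH:1][CH2:5]1`, a ring of four carbon atoms, and the ring runs C6, C7, C1, C5 and back to C6. C7 and C1 are joined by the ring's double bond, and each of the two carries one hydrogen. C5 is a methylene carbon, bonded to C1 and to C6.

What sits at C6? This ring carbon carries a methyl group and an oxygen, and that oxygen carries a tert-butyl group. C6 has four different neighbours: the oxygen, the methyl carbon, C7 and C5. It is drawn as a stereocentre with a defined configuration. The methyl group and the tert-butyl group take part in none of the bond changes.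

Which bond is lost? C6-C5 breaks. The ring is open from that point on, and the drawn step forms no bond between atoms that were apart in the reactant.

What becomes of the other three bonds? C7-C1 drops to a single bond. C6-C7 rises to a double bond. C1-C5 rises to a double bond.

What is new in the product, `[CH2:5]=[CH:1]/[CH:7]=[C:6](\C)OC(C)(C)C`? It is an open chain with two double bonds, linked through C7-C1. C5 is now a terminal methylene group. C6 is a carbon of a double bond that bears the methyl group and the oxygen, and it is a stereocentre no longer. Across C6-C7 the oxygen stands trans to C1.

Both barriers count from the reactant at its lowest located minimum, at B3LYP-D3(BJ)/def2-SVP in the gas phase, with geometries and harmonic frequencies of that level; in this class one molecule passes through the saddle point. Added here is the change in zero-point energy, the energy that a molecule's vibrations keep even at absolute zero. 24.6 kcal/mol in electronic energy, 23.1 kcal/mol with zero-point energy: a correction of -1.5 kcal/mol. 208 reactions of the class are counted: their median correction is -1.8 kcal/mol, and four of five run from -2.1 kcal/mol to -1.6 kcal/mol. Among these reactions a correction of -1.8 kcal/mol brought the electronic barrier to the one with zero-point energy, within a margin of 0.3 kcal/mol, in at least four cases in five. What the median correction gives here, 22.8 kcal/mol, misses the computed 23.1 kcal/mol by 0.3 kcal/mol: inside the margin.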